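`CC[N+:4](=[CH2:2])[O-:9].CC(=O)N=[C:3]=[S:7]`

Two bonds have to be made in this step, C2-C3 and O9-S7, and here is the reaction as drawn: `CC[N+:4](=[CH2:2])[O-:9].CC(=O)N=[C:3]=[S:7]>>CC[N:4]1[CH2:2]/[C:3](=N\C(C)=O)[S:7][O:9]1`. What else has to give way? C2-N4 drops to a single bond, and C3-S7 drops to a single bond. Now read the left side with me. N4 carries the ethyl group and the positive charge, and O9 on N4 carries the negative charge. C3 stands between S7 and the nitrogen that bears the acetyl group. On the right you can count a ring of five atoms: N4, C2, C3, S7 and O9. C3 keeps its double bond to that nitrogen, outside the ring.

As drawn, from left to right, this step is a 1,3-dipolar cycloaddition of a nitrone to an isothiocyanate.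

This way round at the carbon-sulfur double bond is one of several ways in which these two partners could add: at either double bond of the isothiocyanate group, and either way round at each; calculation alone does not settle which way such partners take in an experiment.

The saddle point and the minima on both sides were optimised at B3LYP-D3(BJ)/def2-SVP, and every other level you meet here is a single point on those geometries. What, then, do you want to ask? How high is the barrier at the geometry's own level? What does each of the other levels give for it? And where do the two sides of the step lie?

From here on, energies are given in electronic energy at B3LYP-D3(BJ)/def2-SVP in the gas phase and a barrier is counted from the separated molecules, unless something else is named. Start with the geometry's own level, where the calculation gives a 7.8 kcal/mol barrier at B3LYP-D3(BJ)/def2-SVP in the gas phase, in electronic energy, above the separated molecules. Now take the single points one by one. The first comes out as a 6.5 kcal/mol barrier at B3LYP-D3(BJ)/6-31G(d)//B3LYP-D3(BJ)/def2-SVP in the gas phase, in electronic energy, above the separated molecules. The second stands at a 13.6 kcal/mol barrier at B3LYP-D3(BJ)/def2-TZVP//B3LYP-D3(BJ)/def2-SVP in the gas phase, in electronic energy, above the separated molecules. Now for another name of functional: the third single point carries an 11.1 kcal/mol barrier at ωB97X-D/def2-SVP//B3LYP-D3(BJ)/def2-SVP in the gas phase, in electronic energy, above the separated molecules. The fourth shows a 15.7 kcal/mol barrier at ωB97M-V/def2-TZVP//B3LYP-D3(BJ)/def2-SVP in the gas phase, in electronic energy, above the separated molecules.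

What about the two ends of the step? The geometry's own level has a -1.3 kcal/mol reaction energy at B3LYP-D3(BJ)/def2-SVP in the gas phase, in electronic energy, between the separate, relaxed molecules of the two sides. In the same order, the first single point has a -4.6 kcal/mol reaction energy at B3LYP-D3(BJ)/6-31G(d)//B3LYP-D3(BJ)/def2-SVP in the gas phase, in electronic energy, between the separate, relaxed molecules of the two sides, and the second has a 0.8 kcal/mol reaction energy at B3LYP-D3(BJ)/def2-TZVP//B3LYP-D3(BJ)/def2-SVP in the gas phase, in electronic energy, between the separate, relaxed molecules of the two sides. The remaining two carry a -3.8 kcal/mol reaction energy at ωB97X-D/def2-SVP//B3LYP-D3(BJ)/def2-SVP in the gas phase, in electronic energy, between the separate, relaxed molecules of the two sides and a -7.9 kcal/mol reaction energy at ωB97M-V/def2-TZVP//B3LYP-D3(BJ)/def2-SVP in the gas phase, in electronic energy, between the separate, relaxed molecules of the two sides.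

Now set each barrier beside the one at the geometry's own level, in the same order as before. Here is the first: with B3LYP-D3(BJ)/def2-SVP as the reference, B3LYP-D3(BJ)/6-31G(d)//B3LYP-D3(BJ)/def2-SVP gives a barrier, counted from the separated molecules, that is 1.3 kcal/mol lower, in electronic energy in the gas phase. For the second single point, with B3LYP-D3(BJ)/def2-SVP as the reference, B3LYP-D3(BJ)/def2-TZVP//B3LYP-D3(BJ)/def2-SVP gives a barrier, counted from the separated molecules, that is 5.8 kcal/mol higher, in electronic energy in the gas phase. Turning to the third, with B3LYP-D3(BJ)/def2-SVP as the reference, ωB97X-D/def2-SVP//B3LYP-D3(BJ)/def2-SVP gives a barrier, counted from the separated molecules, that is 3.3 kcal/mol higher, in electronic energy in the gas phase. And for the fourth, with B3LYP-D3(BJ)/def2-SVP as the reference, ωB97M-V/def2-TZVP//B3LYP-D3(BJ)/def2-SVP gives a barrier, counted from the separated molecules, that is 7.9 kcal/mol higher, in electronic energy in the gas phase.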